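In `C/[CH:4]=[CH:9]\C.N[O:5][CH:8]=O>>C[C@H:4]([CH:8]=O)[C@@H:9](C)[O:5]N`, a methyl group and a hydrogen sit on each of the alkene carbons C4 and C9, with the two methyl groups drawn on the same side of the double bond; C8 is a formyl carbon, and its neighbour O5 carries an amino group through nitrogen. A carbon-carbon bond forms, a carbon-oxygen bond forms, a carbon-oxygen bond breaks and a carbon-carbon double bond becomes a single bond: this step and the other members of its class, steps that start from two molecules, taken from a public data set and computed anew, share this pattern of bonds. In the steps of one class the same bonds change and the same ones share an atom; the members have at most 10 non-hydrogen atoms. The alkene `C/[CH:4]=[CH:9]\C` is a butene with its double bond between the two inner carbons, and its partner `N[O:5][CH:8]=O` is the formic acid ester of hydroxylamine, joined through the hydroxylamine oxygen O5. C8-O5 breaks, and the formyl carbon C8 finds a new partner as C4-C8 forms. In the same step C9-O5 forms, and C9-C4 drops to a single bond. At the saddle point C4, C8, O5 and C9 form a ring of four atoms. In the product `C[C@H:4]([CH:8]=O)[C@@H:9](C)[O:5]N`, C4 bears the formyl group and C9 the aminooxy group, each beside its methyl group and hydrogen, and both carbons are drawn as stereocentres. Electronic energies in the gas phase, barriers from the separated molecules; both levels on geometries from B3LYP-D3(BJ)/def2-SVP. This step's barrier is 50.9 kcal/mol at M06-2X/def2-TZVP and 49.1 kcal/mol at ωB97M-V/def2-TZVP: it moves by -1.8 kcal/mol. Over 179 steps of the class, computed alike, that change has a median of -2.8 kcal/mol; its middle eight tenths run from -4.1 kcal/mol to -1.7 kcal/mol: this step lies inside that span. For a next step of this class computed alike, add the class's median to its barrier at M06-2X/def2-TZVP and allow 1.3 kcal/mol either way for the barrier at ωB97M-V/def2-TZVP: in the class itself that held for eight of ten or more of the steps. With nothing added this step's barriers at M06-2X/def2-TZVP and at ωB97M-V/def2-TZVP lie 1.8 kcal/mol apart; the class's median added gives a sum of 48.1 kcal/mol, 1.0 kcal/mol away: within the allowance. This step belongs to the 179 steps counted.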